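Bonds first, straight from the drawing: `[CuH:3]<-1(<-[CH2:4]=[CH:1]1CS[C@H](C)C1=CC(C)(Nc2ccc(cc21)-c1ccccc1OC)C)<-[C]1N(CCN1c1c(cc(cc1C)C)C)c1c(cc(C)cc1C)C>>[Cu:3]([CH2:4][CH2:1]CS[C@@H](C1=CC(C)(C)Nc2c1cc(cc2)-c1c(cccc1)OC)C)<-[C]1N(c2c(C)cc(cc2C)C)CCN1c1c(cc(cc1C)C)C`. In the drawing C1-H3 forms, and Cu3-H3 and Cu3-C1 break. What happens here is the shift of a hydride from copper to the inner carbon of a bound alkene.

Now what sits on the metal. At the outset Cu3 carries H3 and holds the alkene C1-C4 side-on, with C4 as the end carbon of that alkene. The ligands of Cu3 at the start include a dimesityl imidazolidinylidene carbene. The alkene belongs to an allyl thioether, and past the sulfur the chain reaches a fused nitrogen ring system carrying a methoxyphenyl group.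

Then follow the atoms that move. H3 starts bonded to Cu3 and ends bonded to C1. C1 starts doubly bonded to C4 and ends as a chain methylene, bonded to the former H3, to C4 and to the carbon attached to sulfur. C4 ends singly bonded to C1 and bonded to Cu3. The product is a copper alkyl with the carbene still in place, and its chain runs from Cu3 through C4 and C1 to the thioether.

The drawing leaves a couple of things open. Which carbon takes the hydrogen, and which keeps the copper? The direction of addition was fixed by the drawing and not chosen by the calculation, and the direction with Cu3 on C1 is not told here. Does the hydride go for this alkene ahead of every other group on the molecule? Whether the hydride would take another group of the molecule first was not examined.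

On to the calculation itself. Behind the structures and energies stands OrbMol v2, a neural network potential; it was trained to reproduce ωB97M-V/def2-TZVPD, and geometries and energies carry a correction from a small network, which learned at that level from related steps but from none that leave copper on the end carbon. All three points were computed as singlets.

How far has H3 travelled by the saddle point? Cu3-H3 passes from 1.56 Å at the outset to 1.61 Å at the top, while at the top C1-H3 reads 1.59 Å. What does copper do with C1 meanwhile? Cu3-C1 is 2.03 Å both at the outset and at the top. And the alkene? C1-C4 moves from 1.38 Å at the outset to 1.45 Å at the top. No bond lengths are given for the end, as too few were checked.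

What does the step cost? Counting starts at the first minimum, in gas-phase electronic energy. The path takes a climb of 13.3 kcal/mol to the saddle point. The barrier is that of one starting conformer. The step ends 19.8 kcal/mol below its start, and that leaves 33.1 kcal/mol for the reverse step. The electronic energies contain no zero-point energy, and a hydrogen moves in this step. Just this step of the cycle was computed.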